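Let us start with what our forecaster had in front of it. It had the structures, the list of bonds that change, the level and the medium. It had no number of the calculation at all, and neither does anyone standing at this board with a marker. We draw the step on the board: `COC(OC)[C@:5]1(C(F)(F)F)[CH2:1][C:7](=O)[O:9]1>>COC(OC)[C:5](C(F)(F)F)=[O:9].O=[C:7]=[CH2:1]`.

As drawn, from left to right, this step is a [2+2] cycloreversion of a beta-lactone to a ketene and a carbonyl compound.

What can we read straight off the drawing? The reactant holds a four-membered ring. Going round it, we pass C5, C1, C7 and O9. C1 is the methylene end, and C7 carries the exocyclic carbonyl oxygen. C5 is the corner bearing a trifluoromethyl group and a dimethoxymethyl group, and both stay on it in the product. C1-C5 and O9-C7 break. C5-O9 rises to a double bond, and C1-C7 rises to a double bond in ketene.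

Now we follow the forecaster's line of thought. The forecaster reasoned that the trifluoromethyl group on C5 would resist positive character as C1-C5 lengthens. The forecaster expected that group to raise the barrier. The forecaster reasoned that the carbon-carbon bond would run ahead of the carbon-oxygen bond, so C1-C5 should be stretched at the transition state while O9-C7 would lag. The forecaster reasoned that the ester carbonyl would hold on to O9. The forecaster thought ketene a high-energy fragment and expected an endothermic step. It concluded that the stretched bonds and that endothermic character would place the transition state late.

Now we put the calculation beside all of this, one item at a time, beginning with the height of the climb. Before any energy goes on the board we fix the convention: the level is ωB97M-V/def2-TZVP//B3LYP-D3(BJ)/def2-SVP in the gas phase and the energies are given in enthalpy, unless something else is named; a barrier is counted from the minimum at the reactant end of the path.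

For this lactone the calculation gives a barrier of 51.4 kcal/mol in enthalpy above the minimum at the reactant end of the path at ωB97M-V/def2-TZVP//B3LYP-D3(BJ)/def2-SVP in the gas phase.

The blind forecast of 46.0 kcal/mol for the barrier in enthalpy above the minimum at the reactant end of the path at ωB97M-V/def2-TZVP//B3LYP-D3(BJ)/def2-SVP in the gas phase came out 5.4 kcal/mol too low.

Next we turn to the carbon-carbon ring bond. The optimised structures have C1-C5 measuring 1.54 Å at the reactant end of the path and C1-C5 measuring 1.80 Å at the transition state.

The forecast of 2.20 Å for C1-C5 came out 0.40 Å too long.

Across the ring sits the other bond that breaks, between the ring oxygen and the carbonyl carbon. There the structures have O9-C7 measuring 1.38 Å at the reactant end of the path and O9-C7 measuring 2.33 Å at the transition state.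

The forecast of 1.85 Å for O9-C7 came out 0.48 Å too short.

We need one more convention before we go on to the electrons: by bond order is meant the Wiberg bond order in the IAO basis, by charge the IAO charge, at B3LYP-D3(BJ)/def2-SVP.

On the ring oxygen we write down O9 with a charge of -0.37 e at the reactant end of the path and O9 with a charge of -0.63 e at the transition state. On the carbonyl carbon we write down C7 with a charge of 0.54 e at the reactant end of the path and C7 with a charge of 0.57 e at the transition state.

The two bonds that break carry a C1-C5 bond order of 0.57 and an O9-C7 bond order of 0.14. The two bonds that end up double carry a C1-C7 bond order of 1.29 and a C5-O9 bond order of 1.35.

Let us now count the progress of the two bonds that break. C1-C5 has made 42% of its change in bond order, and O9-C7 has made 86% of its change in bond order. At the transition state, C1-C5 is less advanced than O9-C7. The blind forecast that C1-C5 would run ahead of O9-C7 does not hold. On average the two breaking bonds stand at 64% of their change in bond order at the transition state.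

The blind forecast that the transition state would be late holds: the saddle point is late.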